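I start with the drawing, `FC(F)(F)O[CH2:3]/[CH:6]=[CH:7]\[CH:5]=[CH2:8]>>FC(F)(F)O/[CH:3]=[CH:6]/[CH:7]=[CH:5]\[CH3:8]`. C3 carries the oxygen of the trifluoromethoxy group, the hydrogen H3 and the carbon C6. From C6 a chain runs through C7 and C5 to C8, which is a terminal methylene end. H3 leaves C3 and ends up on C8. H3-C3 breaks. H3-C8 forms. In the same step C3-C6 rises to a double bond and C7-C5 rises to a double bond. C6-C7 drops to a single bond and C5-C8 drops to a single bond. One hydrogen moves from one end of a five-carbon chain to the other, and the double bonds shift along. The product is `C/C=C\C=C\OC(F)(F)F`.

How high is the saddle point? And what do I mean when I say "the barrier"? I fix a convention now: what follows is electronic energy at ωB97M-V/def2-TZVP on geometries from B3LYP-D3(BJ)/def2-SVP in the gas phase wherever nothing else is named, with each barrier counted from the minimum at the reactant end of the path.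

With that fixed, the calculation finds a barrier of 34.7 kcal/mol in electronic energy above the minimum at the reactant end of the path at ωB97M-V/def2-TZVP//B3LYP-D3(BJ)/def2-SVP in the gas phase. That is my reference number.

Next question: what does the kind of energy do to it? I go one kind at a time. With vibrations in their ground state I get a barrier of 31.7 kcal/mol in electronic energy with zero-point energy above the minimum at the reactant end of the path at ωB97M-V/def2-TZVP//B3LYP-D3(BJ)/def2-SVP in the gas phase. Thermal terms come next, and the step has a barrier of 31.1 kcal/mol in enthalpy above the minimum at the reactant end of the path at ωB97M-V/def2-TZVP//B3LYP-D3(BJ)/def2-SVP in the gas phase. Then the free energy, where the computed value is a barrier of 32.7 kcal/mol in free energy (harmonic, 1 atm) above the minimum at the reactant end of the path at ωB97M-V/def2-TZVP//B3LYP-D3(BJ)/def2-SVP in the gas phase. As for the size of these corrections, going from electronic energy to electronic energy with zero-point energy at B3LYP-D3(BJ)/def2-SVP in the gas phase lowers the barrier, counted from the minimum at the reactant end of the path, by 3.0 kcal/mol. Likewise, going from electronic energy to enthalpy at B3LYP-D3(BJ)/def2-SVP in the gas phase lowers the barrier, counted from the minimum at the reactant end of the path, by 3.6 kcal/mol. And going from electronic energy to free energy (harmonic, 1 atm) at B3LYP-D3(BJ)/def2-SVP in the gas phase lowers the barrier, counted from the minimum at the reactant end of the path, by 2.0 kcal/mol.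

Now I hold the geometries and change the level. What does each level give? Side by side, on the geometries optimised at B3LYP-D3(BJ)/def2-SVP, the saddle point's and those of the minima on both sides, the barrier in electronic energy above the minimum at the reactant end of the path in the gas phase comes to 30.2 kcal/mol at B3LYP-D3(BJ)/def2-SVP, 34.6 kcal/mol at M06-2X/6-311+G(d,p), 34.6 kcal/mol at M06-2X/def2-TZVP, 32.2 kcal/mol at ωB97X-D/def2-SVP and 34.7 kcal/mol at ωB97M-V/def2-TZVP. Against the geometry's own level, going from B3LYP-D3(BJ)/def2-SVP to ωB97X-D/def2-SVP//B3LYP-D3(BJ)/def2-SVP, in electronic energy in the gas phase, raises the barrier, counted from the minimum at the reactant end of the path, by 2.1 kcal/mol. Also, going from B3LYP-D3(BJ)/def2-SVP to M06-2X/6-311+G(d,p)//B3LYP-D3(BJ)/def2-SVP, in electronic energy in the gas phase, raises the barrier, counted from the minimum at the reactant end of the path, by 4.4 kcal/mol. Finally, going from B3LYP-D3(BJ)/def2-SVP to M06-2X/def2-TZVP//B3LYP-D3(BJ)/def2-SVP, in electronic energy in the gas phase, raises the barrier, counted from the minimum at the reactant end of the path, by 4.5 kcal/mol.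

Back to the free energy. Two choices remain. How are the low modes treated? With the other treatment the step shows a barrier of 32.4 kcal/mol in free energy (low modes after Grimme, 1 atm) above the minimum at the reactant end of the path at ωB97M-V/def2-TZVP//B3LYP-D3(BJ)/def2-SVP in the gas phase.

And the standard state? For a dissolved species the standard state of a free energy is a fixed reference concentration of one mole per litre, in place of the reference pressure used for a gas. I make that change as the closing move, and the optimised structures yield a barrier of 32.4 kcal/mol in free energy (low modes after Grimme, 1 M) above the minimum at the reactant end of the path at ωB97M-V/def2-TZVP//B3LYP-D3(BJ)/def2-SVP in the gas phase.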